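The azide `C[N:5]=[N+:6]=[N-:3]` carries a methyl group on N5, and N3, at the far end of the three-nitrogen chain, bears no substituent, with N6 between them. The alkyne `[CH:7]#[C:8]c1ccco1` has a furyl ring on C8, and its other triple-bond carbon, C7, carries a hydrogen. N5 is the substituted nitrogen, N3 the terminal nitrogen and C8 the substituted carbon. Each end of the azide can meet each end of the alkyne, and this gives two ways to close a five-membered ring. One way, `C[N:5]=[N+:6]=[N-:3].c1coc([C:8]#[CH:7])c1>>C[n:5]1[n:6][n:3][cH:7][c:8]1-c1ccco1`, forms N5-C8 and N3-C7. This is the substituted carbon at substituted nitrogen path, and its product `Cn1nncc1-c1ccco1` has the methyl-bearing nitrogen and the furyl-bearing carbon as direct neighbours in the ring. The other way, `C[N:5]=[N+:6]=[N-:3].c1coc([C:8]#[CH:7])c1>>C[n:5]1[n:6][n:3][c:8](-c2ccco2)[cH:7]1`, crosses the pairing and forms N5-C7 and N3-C8. This is the substituted carbon at terminal nitrogen path, and in its product `C[n:5]1[cH:7][c:8](-c2ccco2)[n:3][n:6]1` the hydrogen-bearing carbon C7 stands between N5 and C8.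

The forecaster mistook N3 for the nucleophilic end of the azide and N5 for its electrophilic end, whereas in an azide the substituted nitrogen is the nucleophilic end and the terminal nitrogen the electrophilic one. The forecaster judged that the furyl group would act as a conjugating donor and would polarize the triple bond. It reasoned that C7 would then be electron-rich and that C8 would be the site of attack by the nucleophilic nitrogen. From that mistaken view of the azide, the forecaster thought that this orbital matching would pair N3 with C8 and N5 with C7. The forecaster argued that the methyl and furyl groups would be brought into proximity at the transition state of the substituted carbon at substituted nitrogen path. The forecaster expected that the substituted carbon at terminal nitrogen path would have the lower barrier.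

What follows is electronic energy at ωB97M-V/def2-TZVP on geometries from B3LYP-D3(BJ)/def2-SVP in the gas phase, with each barrier counted from the separated molecules, wherever nothing else is named. The blind forecast that the substituted carbon at terminal nitrogen path would have the lower barrier does not hold: the barrier in electronic energy above the separated molecules at ωB97M-V/def2-TZVP//B3LYP-D3(BJ)/def2-SVP in the gas phase on the substituted carbon at terminal nitrogen path, 18.1 kcal/mol, and that on the substituted carbon at substituted nitrogen path, 18.9 kcal/mol, are about the same.

The structures at the two saddle points come next. On each path the reacting atoms form a ring of five atoms. Bond orders are Wiberg bond orders in the IAO basis, at B3LYP-D3(BJ)/def2-SVP. How far have the forming bonds come at each saddle point? Take the pairing that joins the two substituted atoms: N5-C8 has made 21% of its change in bond order at the transition state of the substituted carbon at substituted nitrogen path, and N3-C7 has made 23% of its change in bond order. Within this pair of bonds, N3-C7 and N5-C8 are about equally far along at the transition state of the substituted carbon at substituted nitrogen path. Now the crossed pairing: N5-C7 has made 23% of its change in bond order at the transition state of the substituted carbon at terminal nitrogen path, and N3-C8 has made 19% of its change in bond order. For this pair, N5-C7 and N3-C8 are about equally far along at the transition state of the substituted carbon at terminal nitrogen path. Along the whole reaction coordinate, the transition state is early in both paths. What separates the two saddle points? The two paths are about the same in the mean share of their change in bond order that the two forming bonds have made and the synchronicity, all at the transition state.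

Back to the energies of the fork. The barrier in electronic energy above the separated molecules at ωB97M-V/def2-TZVP//B3LYP-D3(BJ)/def2-SVP in the gas phase of the substituted carbon at substituted nitrogen path and that of the substituted carbon at terminal nitrogen path lie 0.8 kcal/mol apart, which counts as about the same. The substituted carbon at terminal nitrogen path and the substituted carbon at substituted nitrogen path lie too close to name a winner. A second pair of barriers stands beside these: the barrier in electronic energy above the separated molecules at B3LYP-D3(BJ)/def2-SVP in the gas phase on the substituted carbon at terminal nitrogen path, 12.8 kcal/mol, and that on the substituted carbon at substituted nitrogen path, 13.5 kcal/mol, are about the same. On the product side, the reaction energy in electronic energy between the separate, relaxed molecules of the two sides at ωB97M-V/def2-TZVP//B3LYP-D3(BJ)/def2-SVP in the gas phase on the substituted carbon at terminal nitrogen path, -77.4 kcal/mol, is lower than that on the substituted carbon at substituted nitrogen path, -75.9 kcal/mol.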